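In `CCC[C@@H:4](C)[C:3](=O)[CH:7]=[N+:8]=[N-:5]>>CCC[C@@H:4](C)[CH:7]=[C:3]=O.[N:8]#[N:5]`, C4-C7 forms and C4-C3 breaks, which carries C4 from C3 over to C7, and C7-N8 breaks, which sets free N8 and N5 as a nitrogen molecule. The reactant is a diazoketone whose carbonyl carbon C3 stands between C4 and C7. C7 carries one hydrogen and the diazo group, in which N8 is the central nitrogen with a formal positive charge and N5 is the terminal nitrogen with a formal negative charge. C4 is a saturated stereocentre that carries one hydrogen, a methyl group and a propyl chain. The carbonyl oxygen on C3 is the only heteroatom in the reactant outside the diazo group. The organic product is a ketene, in which C3-C7 rises to a double bond: C3 now bears the oxygen and C7 alone, and C7 bears C4 and its hydrogen. In the departing molecule, N8-N5 rises to a triple bond, and both nitrogen atoms lose their formal charges.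

47 reactions that we have computed ourselves make up a card (a summary in numbers, counted over reactions of one class) of this reaction's class: each is, as drawn, a Wolff rearrangement; these reactions all start from a diazoketone whose carbonyl carbon is bound to a CH2 group or a saturated CH group. All energies here are electronic, at ωB97M-V/def2-TZVP//B3LYP-D3(BJ)/def2-SVP in the gas phase, and a barrier is measured from the minimum at the reactant end of the path. 33.9 kcal/mol is the card's median barrier, and 32.7 kcal/mol to 37.0 kcal/mol holds eight of ten of its barriers. The card checks itself: one member is left out and estimated by the median of the rest, and so each in turn; the mean miss is 1.4 kcal/mol, and for 81% of the members the estimate comes within two kcal/mol. Left out in its turn, this reaction is given 33.9 kcal/mol. The barrier that the calculation finds for this reaction is 33.8 kcal/mol. That lies inside the span of the card's middle eight tenths. The estimate stands 0.1 kcal/mol too high, which is smaller than the 1.4 kcal/mol that the card errs by on the mean. At the saddle point, eight of ten of the card's reactions show C4-C7 at 2.21 Å to 2.28 Å; estimate 2.24 Å, calculation 2.24 Å; eight of ten of the card's reactions show C4-C3 at 1.59 Å to 1.66 Å; estimate 1.61 Å, calculation 1.61 Å; eight of ten of the card's reactions show C7-N8 at 2.09 Å to 2.22 Å; estimate 2.16 Å, calculation 2.09 Å.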